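`O=[C:6]=[CH:3]Br.CCOC[CH:5]=[O:7]>>CCOC[C@@H:5]1[C@H:3](Br)[C:6](=O)[O:7]1`

`O=[C:6]=[CH:3]F.CCOC[CH:5]=[O:7]>>CCOC[C@@H:5]1[C@H:3](F)[C:6](=O)[O:7]1`

Each of the two reactions drawn here, read from left to right, is a [2+2] cycloaddition of a ketene with a carbonyl compound to a beta-lactone.

Both reactions share one carbonyl partner, ethoxyacetaldehyde, whose aldehyde carbon C5 carries a hydrogen and an ethoxymethyl chain and is double-bonded to O7. Both also share the ketene skeleton: C6 is its central carbon, double-bonded to C3 on one side and to an unlabelled oxygen on the other. Two bonds form in each reaction, C3-C5 and C6-O7, and no bond is drawn as breaking outright. C3-C6 drops to a single bond, and C5-O7 drops to a single bond. The unlabelled oxygen stays on C6 as a carbonyl oxygen. The one change between the two reactions lies on the ketene: C3 carries bromine in the bromo member and fluorine in the fluoro member, beside its hydrogen. The halogen thus sits directly on a reacting atom, one that gains a bond, and it stays outside the new ring. The product of each member is a four-membered ring of C3, C6, O7 and C5, a lactone with C6 as its carbonyl carbon and O7 as its ring oxygen. The ethoxymethyl chain stands on C5 and the halogen on C3.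

Gaps of 1.0 kcal/mol or less are left uncalled; electronic energy and the level B3LYP-D3(BJ)/def2-SVP hold for every barrier here; both members' barriers are counted from the separated molecules; the energies in both media rest on the geometries optimised in the gas phase.

In the gas phase the barrier is 15.7 kcal/mol for the bromo member and 7.8 kcal/mol for the fluoro member; the gap is 7.9 kcal/mol, and the lower barrier is the fluoro member's.

The bromo member comes to a barrier of 15.9 kcal/mol in a conductor-like polarizable continuum model of acetonitrile, the fluoro member to one of 8.9 kcal/mol; between the two lies a gap of 7.0 kcal/mol, the fluoro member being the lower.

With the change of medium the bromo member's barrier moves by +0.2 kcal/mol and the fluoro member's by +1.1 kcal/mol; the gap between the two, counted as the fluoro member's barrier less the bromo member's, changes from -7.9 kcal/mol to -7.0 kcal/mol, by 0.9 kcal/mol.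

With 455 pairs of 355 reactions of this class counted, the sizes of the moves have these medians: 0.9 kcal/mol for a barrier, 0.7 kcal/mol for a gap; for eight of ten gaps the move is 1.5 kcal/mol or less; counted over the 332 pairs whose gap is called in the gas phase: the same order in the conductor-like model of acetonitrile in 306, the other order in 5, too close to call in 21; the count holds this pair too.

For a further pair of this class, what the gap is in the gas phase serves as the estimate in the conductor-like model of acetonitrile, and 1.5 kcal/mol is what eight of ten keep within; the barriers themselves move somewhat further: 0.9 kcal/mol in the median against 0.7 kcal/mol, less than twice as far; none of these numbers says how accurate the continuum model is.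

Worked on this pair: a move of 0.9 kcal/mol, within the 1.5 kcal/mol that eight of ten keep; and the order stands: the lower barrier is the fluoro member's in the gas phase and in the conductor-like model of acetonitrile.

How often such an estimate holds was counted on some computed cases of the class; for further cases it may hold less often.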